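I begin with the drawing: `C[C:5](C)=[N:6][NH:7][CH:8](N)[CH3:4]>>C[C:5](C)(/[N:6]=[NH+:7]\[CH-:8]N)[CH3:4]`. C5 carries two methyl groups and a double bond to N6. N6 is joined to N7, and N7 carries a hydrogen. C8 sits on N7 and carries an amino group, a hydrogen and the methyl carbon C4.

Now I read the right side. C5 carries three methyl groups, C4 among them. N6 and N7 share a double bond. N7 has a formal positive charge, and C8 has a formal negative charge next to its amino group. That fixes the bond changes. C4-C5 forms. C8-C4 breaks. C5-N6 drops to a single bond. N7-N6 rises to a double bond. At the transition state the reacting atoms C4, C5, N6, N7 and C8 make a ring of five atoms. So this is a shift of one methyl group from C8 to C5.

Next comes a forecast made from the structures alone. The forecaster reasoned that a charge-separated product must lie much higher than the reactant. It reasoned that the transition state should therefore resemble the product and come late. The forecaster argued that C8-C4 must break for anything to move. It expected C4-C5 to form only once the methyl had swung across the chain, so C8-C4 would run ahead. It expected one continuous motion over a single saddle, with no intermediate plateau. The forecaster guessed a figure for the electronic barrier too.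

I turn to the calculation. Barriers are counted from the minimum at the reactant end of the path; unless something else is named they are given in electronic energy, in the gas phase, at B3LYP-D3(BJ)/def2-SVP. By bond order is meant the Wiberg bond order in the IAO basis, by charge the IAO charge. I watch C4-C5 and C8-C4. 4% into the stretch of the path in which the bonds change, the electronic energy at B3LYP-D3(BJ)/def2-SVP in the gas phase stands at 28.6 kcal/mol above the minimum at the reactant end of the path; C4-C5 is 2.58 Å long (bond order 0.03), C8-C4 is 1.78 Å long (0.90).

Where does the transition state lie? The transition state comes at 58% of the stretch of the path in which the bonds change. The blind forecast that the transition state would be late does not hold: judged by how far the bond changes have come, the transition state is central.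

Do C8-C4 and C4-C5 change together or one after the other? The forecast that C8-C4 would change before C4-C5 along the path has the numbers leaning for it: they put C8-C4 ahead, though not by enough on every measure for a firm call. I note the mark for each bond. C8-C4 is half changed at 48% of the stretch of the path in which the bonds change, and C4-C5 is half changed at 60% of that stretch. As for the shape of the path, the blind forecast that the path would run in one stage holds: along the path the bonds change in one stage.

How high is the saddle? The calculation gives a barrier of 65.8 kcal/mol in electronic energy above the minimum at the reactant end of the path at B3LYP-D3(BJ)/def2-SVP in the gas phase. A second level gives a barrier of 72.3 kcal/mol in electronic energy above the minimum at the reactant end of the path at ωB97M-V/def2-TZVP//B3LYP-D3(BJ)/def2-SVP in the gas phase. The blind forecast of 60.0 kcal/mol for the barrier in electronic energy above the minimum at the reactant end of the path at B3LYP-D3(BJ)/def2-SVP in the gas phase came out 5.8 kcal/mol too low.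

Now I read C4-C5 and C8-C4 at the saddle point itself. 58% into the stretch of the path in which the bonds change, the electronic energy at B3LYP-D3(BJ)/def2-SVP in the gas phase stands at 65.8 kcal/mol above the minimum at the reactant end of the path; C4-C5 is 2.16 Å long (bond order 0.46), C8-C4 is 2.30 Å long (0.37). The point at 58% of that stretch is not the path's end: its energy stands 41.9 kcal/mol above the minimum at the product end of the path. The calculation finds a reaction energy of 23.9 kcal/mol in electronic energy between the minima at the two ends of the path at B3LYP-D3(BJ)/def2-SVP in the gas phase.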